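`COC(=O)[C@H]1[C@H](C(F)(F)F)[C@@H:5]2[CH:4]=[N:7][C@@:3]1(C)[N:6]=[N:8]2`

I look at the two bridgeheads first. C3 carries a methyl group, and its neighbour in the saturated bridge carries the ester group. C5 carries a hydrogen, and its neighbour in that bridge carries the trifluoromethyl group. Two more bridges join C3 and C5. One is C4 and N7, drawn with a double bond. The other is N6 and N8, also drawn with a double bond. I write the step down now: `COC(=O)[C@H]1[C@H](C(F)(F)F)[C@@H:5]2[CH:4]=[N:7][C@@:3]1(C)[N:6]=[N:8]2>>COC(=O)[C@H]1[C@H](C(F)(F)F)[CH:5]=[CH:4][N:7]=[C:3]1C.[N:8]#[N:6]`.

As drawn, from left to right, this step is a retro-Diels-Alder loss of dinitrogen from the bicyclic adduct of an azine and an alkene.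

I read the changes off the drawing. Two bonds break: C3-N6 and N8-C5. N6 and N8 leave as dinitrogen. C3-N7 rises to a double bond. C4-N7 drops to a single bond. C5-C4 rises to a double bond. A six-membered ring stays behind.

Now I retell the forecast, made from the structures alone. The forecaster reasoned that the nitrogen-nitrogen triple bond would be among the strongest bonds available. It expected a large driving force from that bond. The forecaster thought that the conjugated ring left behind would help too. The forecaster judged that the ester and trifluoromethyl groups would have no strong effect on the transition state. It expected an early transition state. It expected a barrier lower than for a simple saturated bicyclic azo compound. It expected a strongly downhill reaction energy set by the formation of dinitrogen.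

How high is the climb? I need an energy now. Energies are given in electronic energy at ωB97M-V/def2-TZVP//B3LYP-D3(BJ)/def2-SVP in the gas phase, unless something else is named, and a barrier is counted from the reactant at its lowest located minimum. The calculation gives a barrier in electronic energy above the reactant at its lowest located minimum at ωB97M-V/def2-TZVP//B3LYP-D3(BJ)/def2-SVP in the gas phase that comes to 9.8 kcal/mol. The blind forecast of 14.0 kcal/mol for the barrier in electronic energy above the reactant at its lowest located minimum at ωB97M-V/def2-TZVP//B3LYP-D3(BJ)/def2-SVP in the gas phase lies 4.2 kcal/mol over the calculated value.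

I stay with the same saddle point and move the zero. The minimum at the reactant end of the path is a starting point of its own. From there I get a barrier in electronic energy above the minimum at the reactant end of the path at ωB97M-V/def2-TZVP//B3LYP-D3(BJ)/def2-SVP in the gas phase that comes to 9.7 kcal/mol.

Next I keep the geometries and change the method. With the saddle point and the minima on both sides kept as optimised at B3LYP-D3(BJ)/def2-SVP, the barrier in electronic energy above the reactant at its lowest located minimum in the gas phase comes to 6.4 kcal/mol at B3LYP-D3(BJ)/def2-SVP, 8.5 kcal/mol at M06-2X/6-311+G(d,p), 9.7 kcal/mol at PBE0-D3(BJ)/def2-SVP, 8.9 kcal/mol at PBE0-D3(BJ)/def2-TZVP and 9.8 kcal/mol at ωB97M-V/def2-TZVP. I take the shifts one at a time. Set against B3LYP-D3(BJ)/def2-SVP, M06-2X/6-311+G(d,p)//B3LYP-D3(BJ)/def2-SVP raises the barrier, counted from the reactant at its lowest located minimum, by 2.1 kcal/mol, both in electronic energy in the gas phase. Next, set against B3LYP-D3(BJ)/def2-SVP, PBE0-D3(BJ)/def2-SVP//B3LYP-D3(BJ)/def2-SVP raises the barrier, counted from the reactant at its lowest located minimum, by 3.3 kcal/mol, both in electronic energy in the gas phase. Last, set against B3LYP-D3(BJ)/def2-SVP, PBE0-D3(BJ)/def2-TZVP//B3LYP-D3(BJ)/def2-SVP raises the barrier, counted from the reactant at its lowest located minimum, by 2.4 kcal/mol, both in electronic energy in the gas phase.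

Where does the step lead? It leaves dinitrogen and `COC(=O)[C@@H]1C(C)=NC=C[C@H]1C(F)(F)F`. I find a -37.8 kcal/mol reaction energy in electronic energy between the minima at the two ends of the path at ωB97M-V/def2-TZVP//B3LYP-D3(BJ)/def2-SVP in the gas phase. I also note a -36.2 kcal/mol reaction energy in electronic energy between the minima at the two ends of the path at B3LYP-D3(BJ)/def2-SVP in the gas phase. I close with a -36.0 kcal/mol reaction energy in electronic energy between the separate, relaxed molecules of the two sides at ωB97M-V/def2-TZVP//B3LYP-D3(BJ)/def2-SVP in the gas phase. The blind forecast of -52.0 kcal/mol for the reaction energy in electronic energy between the separate, relaxed molecules of the two sides at ωB97M-V/def2-TZVP//B3LYP-D3(BJ)/def2-SVP in the gas phase lies 16.0 kcal/mol under the calculated value.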